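Student: How high is the barrier when these two molecules join into one ring, and what does the transition state look like?

Tutor: Let me begin with someone who saw only the drawings. The forecaster thought at once of a ring expansion in a single event. It reasoned that a three-atom unit would add across the carbon-carbon bond of a three-membered ring. Before I go on, the names: partner A is `C=[C-:1][NH+:4]=[CH2:2]`, which bears C1, C2 and N4, and partner B is `C[C@H:9]1[CH2:5]N1`, which bears C5 and C9. In the drawing of partner A, C1 carries the formal negative charge, N4 the formal positive charge, and C2 is the methylene end doubly bonded to N4. In partner B, C9 carries the methyl group and C5 is the ring methylene. The whole change is `C=[C-:1][NH+:4]=[CH2:2].C[C@@H:9]1N[CH2:5]1>>C=[C:1]1[NH:4][CH2:2][CH2:5]N[CH:9]1C`. C9-C1 forms, C5-C2 forms, and C9-C5 breaks, so the small ring opens and a six-membered ring with two nitrogen atoms closes.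

The forecaster reasoned that C1 would act as the nucleophile and reach for C9. It thought that the methyl group on C9 should stabilise positive character there as the ring bond stretches. The electrons of C9-C5 were expected to gather on C5, which would then be handed over to C2. From this the forecaster expected C9-C5 to be clearly lengthened but still some way from broken at the transition state. The C5-C2 contact should, in the forecaster's view, still be long and weak there.

On the barrier, the forecaster argued that breaking a carbon-carbon single bond would cost a good deal of energy. It reasoned, mistakenly, that partner B would offer no acceptor orbital other than the ring bond itself; in fact the strained carbon-nitrogen bonds offer σ* acceptor orbitals too. Against that cost the forecaster assumed that the opening of the small ring and the new bonds would give something back. It thought that the step should release energy, and that this would keep the transition state from coming late. Weighing these things, the forecaster expected a transition state lying centrally between the two ends.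

Now to the calculation, geometry first. On the form of the path, the path has a single stage. The saddle point is marked by a single imaginary frequency of 684i cm-1. Take the ring bond of partner B. The optimised structures show a C9-C5 distance of 1.49 Å at the reactant end of the path and a C9-C5 distance of 1.84 Å at the transition state. For this bond, the forecast of 1.95 Å for C9-C5 is 0.11 Å longer than the calculated value and counts as a hit.

The contact between the two methylene carbons comes next. The saddle point has a C5-C2 distance of 2.60 Å, and the path ends with a C5-C2 distance of 1.53 Å at the product end of the path. The blind forecast of 2.45 Å for C5-C2 at the transition state is 0.15 Å shorter than the calculated value and counts as a hit. For the other new bond the same structure has a C9-C1 distance of 2.13 Å.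

Lengths say where the atoms are; bond orders say how much bonding is there. A word on definitions: the bond orders are of Wiberg's kind, in the IAO basis and the charges are IAO charges, at B3LYP-D3(BJ)/def2-SVP. The saddle point carries a C9-C5 bond order of 0.59 at the transition state, a C9-C1 bond order of 0.38 and a C5-C2 bond order of 0.28. Put as progress, the three forming and breaking bonds have made 36% of their change in bond order on average. As to where the saddle point lies between the two ends, the blind forecast that the transition state would be central does not hold: this is an early transition state.

You also asked about the height. The convention comes once: the level is ωB97M-V/def2-TZVP//B3LYP-D3(BJ)/def2-SVP in the gas phase and the energies are given in electronic energy, unless something else is named; a barrier is counted from the separated molecules. It helps to split the climb between the two molecules. Bending the three-atom unit takes 10.6 kcal/mol of electronic energy to distort partner A into its transition-state shape at B3LYP-D3(BJ)/def2-SVP in the gas phase. Opening up the small ring takes 36.2 kcal/mol of electronic energy to distort partner B into its transition-state shape at B3LYP-D3(BJ)/def2-SVP in the gas phase. What the two give back on meeting is an electronic interaction energy of -8.9 kcal/mol between the two distorted partners at the transition state at B3LYP-D3(BJ)/def2-SVP in the gas phase. In the bookkeeping of this split, the 10.6 kcal/mol of electronic energy to distort partner A, the 36.2 kcal/mol of electronic energy to distort partner B and the electronic interaction energy of -8.9 kcal/mol between them add up to the barrier of 37.9 kcal/mol in electronic energy above the separated molecules at B3LYP-D3(BJ)/def2-SVP in the gas phase. One of the two single-point levels yields a barrier of 42.9 kcal/mol in electronic energy above the separated molecules at M06-2X/def2-TZVP//B3LYP-D3(BJ)/def2-SVP in the gas phase. The other, the reference of this answer, yields a barrier of 42.4 kcal/mol in electronic energy above the separated molecules at ωB97M-V/def2-TZVP//B3LYP-D3(BJ)/def2-SVP in the gas phase. Set against that number, the blind forecast of 33.0 kcal/mol for the barrier in electronic energy above the separated molecules at ωB97M-V/def2-TZVP//B3LYP-D3(BJ)/def2-SVP in the gas phase lies 9.4 kcal/mol under the calculated value.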